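In `COC(=O)c1cc[c:7]([O:2]/[CH:5]=[N:9]/C)nc1`, the pyridine carbon C7 stands next to the ring nitrogen and para to the ester group, O2 joins C7 to C5, C5 carries one hydrogen and a double bond to N9, and N9 bears a methyl group. The step as drawn is `COC(=O)c1cc[c:7]([O:2]/[CH:5]=[N:9]/C)nc1>>COC(=O)c1cc[c:7]([N:9](C)[CH:5]=[O:2])nc1`. As drawn, from left to right, this step is a Chapman rearrangement. C7-N9 forms and C7-O2 breaks, while O2-C5 rises to a double bond and C5-N9 drops to a single bond.

From the structures, the forecaster pictured N9 reaching C7 with C7 still bonded to O2, with the ring expected to carry negative charge at the saddle point. The forecaster reasoned that N9 and O2 on one trigonal carbon would force a tight arrangement and a poor line of approach. The ring nitrogen next to C7 should take up the charge directly, and the ester group para to C7 should stabilise it through the ring. The forecaster argued that the single hydrogen on C5 would add no hindrance. The forecaster judged that these effects would lower the barrier clearly, and that the tight geometry would still keep a climb in place. For the overall energy, the forecaster reasoned that the product would trade a carbon-oxygen single bond and a carbon-nitrogen double bond for a carbon-nitrogen single bond and a carbon-oxygen double bond. The amide unit was expected to be stabilised more strongly than the imidate unit, with the aryl group moved from oxygen onto nitrogen. The forecaster concluded that the reaction should run downhill.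

How high is the climb to the saddle point? Barriers are counted from the reactant at its lowest located minimum; unless something else is named they are given in electronic energy, in the gas phase, at ωB97M-V/def2-TZVP//B3LYP-D3(BJ)/def2-SVP. The calculation finds a barrier in electronic energy above the reactant at its lowest located minimum at ωB97M-V/def2-TZVP//B3LYP-D3(BJ)/def2-SVP in the gas phase that comes to 36.7 kcal/mol. The blind forecast of 30.0 kcal/mol for the barrier in electronic energy above the reactant at its lowest located minimum at ωB97M-V/def2-TZVP//B3LYP-D3(BJ)/def2-SVP in the gas phase lies 6.7 kcal/mol under the calculated value.

The saddle point and both minima can be evaluated at other levels of theory. On the geometries optimised at B3LYP-D3(BJ)/def2-SVP, the saddle point's and those of the minima on both sides, the barrier in electronic energy above the reactant at its lowest located minimum in the gas phase comes to 37.4 kcal/mol at B3LYP-D3(BJ)/def2-SVP, 35.5 kcal/mol at PBE0-D3(BJ)/def2-SVP, 36.7 kcal/mol at ωB97X-D/6-311+G(d,p) and 36.7 kcal/mol at ωB97M-V/def2-TZVP. In electronic energy in the gas phase, the change from B3LYP-D3(BJ)/def2-SVP to PBE0-D3(BJ)/def2-SVP//B3LYP-D3(BJ)/def2-SVP lowers the barrier, counted from the reactant at its lowest located minimum, by 1.9 kcal/mol. Next, in electronic energy in the gas phase, the change from B3LYP-D3(BJ)/def2-SVP to ωB97X-D/6-311+G(d,p)//B3LYP-D3(BJ)/def2-SVP moves the barrier, counted from the reactant at its lowest located minimum, by 0.7 kcal/mol, which counts as about the same.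

Continuum solvent models come last. Going from the gas phase to a conductor-like polarizable continuum model of toluene at B3LYP-D3(BJ)/def2-SVP, in electronic energy, lowers the barrier, counted from the reactant at its lowest located minimum, by 1.9 kcal/mol, and going from the gas phase to the SMD (solvation model based on density) continuum model of toluene at B3LYP-D3(BJ)/def2-SVP, in electronic energy, lowers the barrier, counted from the reactant at its lowest located minimum, by 2.3 kcal/mol. Going from the gas phase to a conductor-like polarizable continuum model of acetonitrile at B3LYP-D3(BJ)/def2-SVP, in electronic energy, lowers the barrier, counted from the reactant at its lowest located minimum, by 3.5 kcal/mol, and going from the gas phase to the SMD (solvation model based on density) continuum model of acetonitrile at B3LYP-D3(BJ)/def2-SVP, in electronic energy, lowers the barrier, counted from the reactant at its lowest located minimum, by 4.1 kcal/mol.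

The step ends at the amide `COC(=O)c1cc[c:7]([N:9](C)[CH:5]=[O:2])nc1`, with N9 now bearing C7, the methyl group and C5. The step shows a reaction energy of -21.3 kcal/mol in electronic energy between the minima at the two ends of the path at ωB97M-V/def2-TZVP//B3LYP-D3(BJ)/def2-SVP in the gas phase. The same path has a reaction energy of -25.2 kcal/mol in electronic energy between the minima at the two ends of the path at B3LYP-D3(BJ)/def2-SVP in the gas phase. The step also has a reaction energy of -22.5 kcal/mol in electronic energy between the separate, relaxed molecules of the two sides at ωB97M-V/def2-TZVP//B3LYP-D3(BJ)/def2-SVP in the gas phase. The blind forecast of -18.0 kcal/mol for the reaction energy in electronic energy between the separate, relaxed molecules of the two sides at ωB97M-V/def2-TZVP//B3LYP-D3(BJ)/def2-SVP in the gas phase lies 4.5 kcal/mol over the calculated value.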